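What can be read off the drawing before any number is asked for? The reactant `C[C@@H]1O[C:3](=O)[NH:6][CH2:9]1` is a ring of five atoms. In it the carbonyl carbon C3 is bonded to the ring oxygen, to its own carbonyl oxygen and to N6. N6 carries one hydrogen and is bonded to the methylene carbon C9. The other ring neighbour of C9 is the carbon that bears the methyl group and the ring oxygen. H9 is one of the two hydrogens on C9. The product `[H]/[N:6]=[CH:9]/[C@H](C)O[CH:3]=O` is an open chain.

Which bonds must change? C9-H9 breaks, C3-H9 forms, and N6-C3 breaks, which opens the ring. C9-N6 rises to a double bond. The reacting atoms C9, H9, C3 and N6 form a ring of four atoms at the transition state.

What would one expect from the structures alone? The forecaster reasoned that a hydrogen shift through a four-atom cycle would be geometrically awkward, with poor orbital overlap. It reasoned that lone-pair donation from nitrogen and from the ring oxygen should make C3 a reluctant acceptor of a hydride-like hydrogen. The forecaster judged that the product would offer no strong pull, and it expected a barrier typical of four-centre hydrogen shifts. The forecaster thought that growing imine character at C9 should help to release H9, while the oxygens on C3 should still stabilise that carbon. The forecaster concluded that C9-H9 should be stretched somewhat beyond the midpoint of the transfer, and that C3-H9 should be slightly the less advanced of the two.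

Where does H9 sit at the saddle point? The calculation gives 1.34 Å for C3-H9 and 1.73 Å for C9-H9 and 1.58 Å for N6-C3 at the transition state. For the forming bond, the forecast of 1.34 Å for C3-H9 came out exactly right, which counts as a hit. For the breaking bond, the forecast of 1.40 Å for C9-H9 came out 0.33 Å too short.

Lengths alone do not say how much bonding is left, and a second measure has to be defined: by bond order is meant the Wiberg bond order in the IAO basis, by charge the IAO charge, at B3LYP-D3(BJ)/def2-SVP on the data set's geometries. On that measure, C9-H9 stands at 75% of its change in bond order at the transition state, and C3-H9 stands at 59% of its change in bond order. On the ranking of these two: the blind forecast that C9-H9 would be further along than C3-H9 at the transition state has the numbers leaning in its favour: they put C9-H9 ahead, though not by enough on every measure for a firm call.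

How far has the ring opening come? The calculation gives N6-C3 at 1.37 Å in the reactant as the data set optimised it, to set beside the saddle-point value above. In bond order, N6-C3 stands at 36% of its change in bond order at the transition state, and C3-H9 is further along than N6-C3 at the transition state. The bond next to it shows a C9-N6 bond order of 1.33 at the transition state.

Is H9 hydride-like at the saddle point? The calculation gives a charge of 0.14 e on H9 in the reactant as the data set optimised it and a charge of -0.06 e on H9 at the transition state.

Which side does the saddle point look like? Over the three bonds, the three forming and breaking bonds have made 57% of their change in bond order on average, and the transition state is central.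

Only now the energies, and what has to be known beforehand is their convention: what follows is enthalpy at ωB97X-D3/def2-TZVP in the gas phase wherever nothing else is named, with each barrier counted from the reactant as the data set optimised it. The energies at ωB97X-D3/def2-TZVP are those of the data set of Grambow, Pattanaik and Green; the set checked that the motion of the imaginary mode fits the bonds that change and reports no path followed down from the saddle point; bond orders, charges and any energy named at B3LYP-D3(BJ)/def2-SVP are ours, on the data set's geometries. The calculation gives a 101.5 kcal/mol barrier in enthalpy at ωB97X-D3/def2-TZVP in the gas phase (above the reactant as the data set optimised it). On that height, the blind forecast of 62.0 kcal/mol for the barrier in enthalpy at ωB97X-D3/def2-TZVP in the gas phase (above the reactant as the data set optimised it) came out 39.5 kcal/mol too low. How do the two sides compare? The calculation gives a reaction energy of 32.7 kcal/mol in enthalpy at ωB97X-D3/def2-TZVP in the gas phase (between the two sides as the data set optimised them). For the way back it gives a reverse barrier of 68.8 kcal/mol in enthalpy at ωB97X-D3/def2-TZVP in the gas phase (above the product as the data set optimised it).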